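`C#C[C:3]1([O:6]C)[O:4][CH:7]1O`

Four atoms, C3, O4, C7 and O6, make up the ring in which the bonds change at the saddle point of this step: `C#C[C:3]1([O:6]C)[O:4][CH:7]1O>>C#C[C:3](=[O:4])[CH:7](O)[O:6]C`. The steps classed with this one are steps that start from one molecule, taken from two public data sets and computed anew; they share one pattern of bonds with it: a carbon-oxygen bond forms, two carbon-oxygen bonds break and a carbon-oxygen single bond becomes a double bond. The class takes in which changing bonds share an atom and leaves out all else in a structure; in size the members go up to 10 non-hydrogen atoms.

Notes on the drawing, starting with the reactant, `C#C[C:3]1([O:6]C)[O:4][CH:7]1O`: it is an epoxide, and its three-membered ring is made of C3, O4 and C7. C3 carries two groups outside that ring, an ethynyl group and a methoxy group bound through O6. C7 carries a hydroxyl group and one hydrogen. Worth keeping straight: O6 is outside the epoxide, O4 is inside it. O6 changes carbon, as C3-O6 breaks and C7-O6 forms. C7-O4 breaks as well, and that opens the epoxide. O4 then has C3 as its one neighbour, and C3-O4 rises to a double bond. The product, `C#C[C:3](=[O:4])[CH:7](O)[O:6]C`, is new in two places: C3 is now a ketone carbon, double-bonded to O4 and holding the ethynyl group, and C7 is now a hemiacetal carbon, bearing the hydroxyl group, O6 with its methyl group, and one hydrogen.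

B3LYP-D3(BJ)/def2-SVP, gas phase, for energies, geometries and harmonic frequencies alike; in this class one molecule passes through the saddle point, and both barriers count from the minimum at the reactant end of the path. Vibrations keep half a quantum each even at absolute zero: the zero-point energy; its change on the way to the saddle point goes into the barrier. This step's barrier is 37.9 kcal/mol in electronic energy and 35.9 kcal/mol with zero-point energy: a correction of -2.0 kcal/mol. Among 110 steps of this class the correction runs from -3.4 kcal/mol to -1.6 kcal/mol in four cases of five, with -2.7 kcal/mol as its median; the step told here lies inside that range. Taking 2.7 kcal/mol off the electronic barrier of each of these steps gave the one with zero-point energy to within 1.1 kcal/mol in at least four cases in five: the margin to keep. The rule's answer for this step is 35.2 kcal/mol, the calculated barrier 35.9 kcal/mol; they part by 0.7 kcal/mol: inside the margin.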